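`c1coc(-c2cc[c:4]([N:3]=[N+:7]=[N-:2])[n:6]c2)n1`

Look first at what sits around the reacting atoms. C4 of a pyridine ring carries an azide chain: N3 is bonded to C4, then comes N7, then N2 at the free end. Right beside C4 in the ring stands the ring nitrogen N6. An oxazole ring hangs on the carbon opposite C4, joined through the oxazole carbon that lies between its oxygen and its nitrogen. The step as drawn is `c1coc(-c2cc[c:4]([N:3]=[N+:7]=[N-:2])[n:6]c2)n1>>c1coc(-c2cc[c:4]3[n:3][n:7][n:2][n:6]3c2)n1`. The step drawn here, read from left to right, is an azide-tetrazole ring closure. The one new bond is N6-N2. On the right-hand side the open chain is gone, and a five-membered ring of four nitrogens and one carbon shares an edge with the six-membered ring.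

What would a chemist with only the drawing have to go on? The forecaster pictured a cyclic transition state with the azide bent out of its straight line. It expected the reactant to need a form with N2 turned toward N6, at some cost from its lowest minimum. The forecaster reasoned that the new nitrogen-nitrogen bond and the tetrazole ring would have to repay the losses of the open azide and the pyridine ring. It thought the oxazole ring would make N6 a weaker donor. The forecaster expected that to trim the drive toward the closed form. The closed form should still end below the open azide.

Now for the height of the climb. The level is ωB97M-V/def2-TZVP//B3LYP-D3(BJ)/def2-SVP in the gas phase and the energies are given in electronic energy, unless something else is named; a barrier is counted from the reactant at its lowest located minimum. With that settled, the closure comes with a 20.2 kcal/mol barrier in electronic energy above the reactant at its lowest located minimum at ωB97M-V/def2-TZVP//B3LYP-D3(BJ)/def2-SVP in the gas phase. The blind forecast of 23.0 kcal/mol for the barrier in electronic energy above the reactant at its lowest located minimum at ωB97M-V/def2-TZVP//B3LYP-D3(BJ)/def2-SVP in the gas phase came out 2.8 kcal/mol too high.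

Where does the count begin? It can also start at the end of the path itself, and there the calculation shows a 20.2 kcal/mol barrier in electronic energy above the minimum at the reactant end of the path at ωB97M-V/def2-TZVP//B3LYP-D3(BJ)/def2-SVP in the gas phase.

Next come the same geometries at other levels of theory. The barrier in electronic energy above the reactant at its lowest located minimum in the gas phase, always with the saddle point and the minima on both sides as optimised at B3LYP-D3(BJ)/def2-SVP, comes to 20.8 kcal/mol at B3LYP-D3(BJ)/def2-SVP, 18.0 kcal/mol at B3LYP-D3(BJ)/6-31G(d), 21.4 kcal/mol at M06-2X/6-31G(d), 21.1 kcal/mol at ωB97X-D/6-311+G(d,p) and 20.2 kcal/mol at ωB97M-V/def2-TZVP. Set against the level of the geometries, going from B3LYP-D3(BJ)/def2-SVP to B3LYP-D3(BJ)/6-31G(d)//B3LYP-D3(BJ)/def2-SVP, in electronic energy in the gas phase, lowers the barrier, counted from the reactant at its lowest located minimum, by 2.8 kcal/mol. Then going from B3LYP-D3(BJ)/def2-SVP to M06-2X/6-31G(d)//B3LYP-D3(BJ)/def2-SVP, in electronic energy in the gas phase, moves the barrier, counted from the reactant at its lowest located minimum, by 0.6 kcal/mol, which counts as about the same. And going from B3LYP-D3(BJ)/def2-SVP to ωB97X-D/6-311+G(d,p)//B3LYP-D3(BJ)/def2-SVP, in electronic energy in the gas phase, moves the barrier, counted from the reactant at its lowest located minimum, by 0.4 kcal/mol, which counts as about the same.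

That leaves the place where the step ends up. The closure has a reaction energy of -3.7 kcal/mol in electronic energy between the minima at the two ends of the path at ωB97M-V/def2-TZVP//B3LYP-D3(BJ)/def2-SVP in the gas phase. The two sides show a reaction energy of -3.7 kcal/mol in electronic energy between the separate, relaxed molecules of the two sides at ωB97M-V/def2-TZVP//B3LYP-D3(BJ)/def2-SVP in the gas phase. The step also carries a reaction energy of 2.1 kcal/mol in electronic energy between the minima at the two ends of the path at B3LYP-D3(BJ)/def2-SVP in the gas phase. The blind forecast of -4.0 kcal/mol for the reaction energy in electronic energy between the separate, relaxed molecules of the two sides at ωB97M-V/def2-TZVP//B3LYP-D3(BJ)/def2-SVP in the gas phase came out 0.3 kcal/mol too low, which counts as a hit.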